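In `C[C:4]#[CH:1]`, propyne, the terminal carbon C1 bears one hydrogen and its neighbour C4 bears a methyl group. In `Clc1cccc([S:6][OH:8])c1`, the sulfenic acid, S6 bears a benzene ring with a chlorine meta to the sulfur, and it also bears O8, which carries H8. The right side holds one molecule, `C/[CH:4]=[CH:1]/[S@:6](c1cccc(Cl)c1)=[O:8]`.

The step drawn here, read from left to right, is a syn addition of a sulfenic acid to an alkyne over five centres, giving the vinyl sulfoxide.

That molecule has two new bonds, C4-H8 and C1-S6. The O8-H8 bond is gone: H8 passes from O8 to C4. In the product, C1 bears S6 and one hydrogen, and C4 bears the methyl group and the former H8. The link between C4 and C1, drawn triple in propyne, is drawn double in the vinyl sulfoxide. Across that double bond, as drawn, S6 stands opposite the methyl group and on the same side as H8. S6 has two neighbours in the acid, a ring carbon and O8, and three in the product, that ring carbon, O8 and C1. The sulfur-oxygen link, drawn single on the left, is drawn double on the right. S6 is a stereocentre in the product, drawn with one configuration.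

Both levels are run on one set of geometries, from B3LYP-D3(BJ)/def2-SVP; a reaction energy is the difference between the separate, relaxed molecules of the two sides; the energies are electronic, in the gas phase. At B3LYP-D3(BJ)/def2-SVP this step's reaction energy is -22.9 kcal/mol; at B3LYP-D3(BJ)/def2-TZVP it is -29.2 kcal/mol; the shift is -6.3 kcal/mol. In this class, with 289 steps counted, the median shift is -5.9 kcal/mol and eight of ten fall between -6.6 kcal/mol and -4.5 kcal/mol; this step, one of those counted, lies inside that span. With a further step of this class in hand, the estimate of the reaction energy at B3LYP-D3(BJ)/def2-TZVP is the value at B3LYP-D3(BJ)/def2-SVP less 5.9 kcal/mol, allowing 1.4 kcal/mol (how far that span reaches from its median); that margin is on the change of level alone. On this step: -22.9 kcal/mol less 5.9 kcal/mol gives -28.8 kcal/mol; the calculation at B3LYP-D3(BJ)/def2-TZVP has -29.2 kcal/mol; the two values lie 0.4 kcal/mol apart, inside the margin.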